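Bonds to make and break in `CC[C@@:7]1(c2ccccc2OC)[CH2:9][C:3](=O)[O:1]1>>CC[C:7](c1ccccc1OC)=[CH2:9].O=[C:3]=[O:1]`: C9-C3 and C7-O1 break, C9-C7 rises to a double bond, and O1-C3 rises to a double bond. As drawn, from left to right, this step is a loss of carbon dioxide from a beta-lactone ([2+2] cycloreversion to an alkene).

The left side is a single molecule, a lactone built on a four-membered ring. C7 is bonded to O1 and C9, C9 is bonded to C3, and C3 closes back onto O1. C3 carries a carbonyl oxygen outside the ring, an atom the drawing leaves unlabelled, and O1 is the ester oxygen. C9 is a methylene, with two hydrogens and only ring neighbours. C7 is the substituted ring carbon: beyond O1 and C9 it carries an ethyl group and a benzene ring. That benzene ring has a methoxy group on the carbon next to the one attached to C7. C7 is also drawn as a stereocentre, with a defined configuration.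

The right side is two separate molecules. One is an alkene, with C9 as its methylene end and C7 as the carbon bearing the ethyl group and the methoxy-substituted benzene ring. The drawing gives C7 no stereo mark on this side. The other molecule is carbon dioxide, where C3 stands between O1 and the unlabelled oxygen, with a double bond to each. The four ring atoms of the lactone end up as two pairs: C7 and C9 in the alkene, C3 and O1 in carbon dioxide.

The geometries come from B3LYP-D3(BJ)/def2-SVP and stay the same at both levels; all energies are electronic energies in the gas phase; a reaction energy is the difference between the separate, relaxed molecules of the two sides. This step's reaction energy reads -5.6 kcal/mol at M06-2X/def2-TZVP and -3.7 kcal/mol at ωB97M-V/def2-TZVP; the shift is +1.9 kcal/mol. Among the 172 steps counted for this class, the median shift is +1.9 kcal/mol, with eight of ten between +1.2 kcal/mol and +2.3 kcal/mol; this step is among those counted and lies inside that span. For a further step of this class, the estimate of the reaction energy at ωB97M-V/def2-TZVP is the value at M06-2X/def2-TZVP plus 1.9 kcal/mol, give or take 0.7 kcal/mol, that span's farthest reach from its median; the margin is on the shift between the two levels alone, not on how accurate either level is. Worked on this step, -5.6 kcal/mol plus 1.9 kcal/mol makes -3.7 kcal/mol: the value at ωB97M-V/def2-TZVP, to the tenth.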